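Whatever else happens on this board, every atom keeps its partners: the quinoline stays a quinoline, the imine stays an imine, and start and end carry the same connections. We draw it once: `Oc1cccc(/C=[N:9]/[c:2]2cc3ccccc3[n:8][c:4]2-[c:5]2[c:1]([F:7])ccc[cH:3]2)c1O`. We read the drawing from the left. A benzene ring with a pair of neighbouring hydroxyl groups carries the imine carbon, and the imine nitrogen N9 ties that arm to C2 of the quinoline. Beside C2 in the quinoline ring sits C4, and from C4 a single bond, C4-C5, runs out to a fluorophenyl ring. That bond is the moving part. No bond forms or breaks: this is a biaryl-type turn through the plane. On our board the quinoline and its imine arm hold still while the fluorophenyl ring swings about C4-C5 like a door on its hinge. OrbMol v2 (a neural network potential) provided both energies and geometries. We begin with the neighbours of the hinge. Of the four atoms beside the axis, C2 bears a nitrogen substituent, N8 is bare, C1 bears a fluorine and C3 bears a hydrogen.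

The drawing leaves us with open matters. Which atoms meet as the ring sweeps through the plane of the quinoline? How far from that plane does the ring stand at each stage? Which contacts at the top come nearest? Does the frame around the hinge give way? What does the crossing cost, and where does the end sit against the start?

We take the meeting first. At the top C2 faces C3 and N8 faces C1. That is the passage we follow on this board. A second flat form, C2 beside C1, was left out. We now track the turn itself. At the top the twist about C4-C5 comes to 2°; it is about 60° at the outset and about 70° at the finish. At the top the torsion angle C2-C4-C5-C1 comes to -177°. The edges come next. On the edge where C2 faces C3, the closest contact at the top is N9···H3 at 2.10 Å. At the top, where N8 meets C1, N8···F7 is down to 2.56 Å. Then we put a ruler on the frame around the hinge. At the outset C4-C5 is 1.49 Å, at the top 1.50 Å, at the finish 1.49 Å. At the outset the angle N8-C4-C5 is 118°, at the top 116°, at the finish 118°.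

Those are the shapes, and the costs come from the same calculation. The potential imitates ωB97M-V/def2-TZVPD. We open the ledger for the climb. The measure is gas-phase electronic energy, from the starting form, where nothing else is named. The path passes through a saddle point 8.0 kcal/mol above the start in electronic energy, and the same crossing carries a barrier of 9.0 kcal/mol in free energy at 298 K, low modes after Grimme. The path began from one initial conformer. We come down the far side of the hill. The end lies at 0.0 kcal/mol in electronic energy against the start, which counts as level. The free energy of the step at 298 K comes to -0.6 kcal/mol.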